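What do the drawn structures alone tell us? The reactant `C/[CH:5]=[CH:1]/[CH2:13][O:8][c:6]1[cH:7][cH:2][c:3](C(F)F)[cH:4][cH:10]1` is an aryl ether. O8 links the ring carbon C6 to the methylene carbon C13, and C13 is joined to C1, which is drawn with a double bond to C5. C5 carries a methyl group. Next to C6 in the six-membered ring stands C7, which bears a hydrogen, and across the ring C3 carries the difluoromethyl group. The product `C[C@H:5]([CH:1]=[CH2:13])[C@H:7]1[C:6](=[O:8])[CH:10]=[CH:4][C:3](C(F)F)=[CH:2]1` has a ketone at C6 and a ring carbon C7 with four single bonds, one of them to C5.

Comparing the two drawings gives the list of changes. C7-C5 forms. O8-C13 breaks. C6-O8 rises to a double bond, and so does C13-C1, while C1-C5 drops to a single bond. The remaining ring bonds are redrawn as alternating single and double bonds in the product. The calculation finds a chair shape for the transition state.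

The drawings leave several things open. Do the forming and the breaking bond change in one go, or one after the other? Where on the way does the transition state lie? How high is it?

Two conventions have to be fixed to read any answer. For the energies, the level is B3LYP-D3(BJ)/def2-SVP in the gas phase and the energies are given in electronic energy, unless something else is named; a barrier is counted from the minimum at the reactant end of the path. For the bonds, by bond order is meant the Wiberg bond order in the IAO basis.

The place to start looking is the reactant end of the path, and the things to look at are the distance between C7 and C5 and the state of the ether link. In the calculation, at 3% of the stretch of the path in which the bonds change the electronic energy at B3LYP-D3(BJ)/def2-SVP in the gas phase is 12.5 kcal/mol above the minimum at the reactant end of the path, with C7-C5 at 2.66 Å (bond order 0.04), O8-C13 at 1.51 Å (0.86).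

Is there a resting place along the way? The computed profile says that the path has a single stage. That still leaves the sequence within it open. On this, along the path O8-C13 changes before C7-C5. How is that to be pinned to positions on the path? For the ether link, O8-C13 is half changed at 36% of the stretch of the path in which the bonds change. For the new carbon-carbon bond, C7-C5 is half changed at 65% of that stretch.

Where between these marks does the top of the profile sit? According to the computed path, the transition state comes at 57% of that stretch. What do the two distances look like there? As it turns out, at 57% of the stretch of the path in which the bonds change the electronic energy at B3LYP-D3(BJ)/def2-SVP in the gas phase is 33.7 kcal/mol above the minimum at the reactant end of the path, with C7-C5 at 2.23 Å (bond order 0.35), O8-C13 at 2.23 Å (0.23).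

Beyond the top, the same two contacts are worth one further look, now on the product side. There, at 73% of that stretch the energy is 31.6 kcal/mol, with C7-C5 at 2.02 Å (bond order 0.57), O8-C13 at 2.39 Å (0.11).

What remains is the height, and a sceptic asks whether one method is enough to trust it. The path's own answer is a 33.7 kcal/mol barrier in electronic energy above the minimum at the reactant end of the path at B3LYP-D3(BJ)/def2-SVP in the gas phase. A single-point energy on the same geometries yields a 39.6 kcal/mol barrier in electronic energy above the minimum at the reactant end of the path at ωB97M-V/def2-TZVP//B3LYP-D3(BJ)/def2-SVP in the gas phase.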